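For the step `CC(C)/[C:7](C)=[S+:6]/[O-:9].C[C:2]#[C:8]Br>>CC(C)[C@:7]1(C)[S:6][O:9][C:2](C)=[C:8]1Br`, how far along its path does the saddle point lie, and how does that stand among the steps of its class?

At the saddle point the reacting atoms form a ring of five atoms, C7, S6, O9, C2 and C8, and every bond that changes lies in it. The step drawn here, read from left to right, is a 1,3-dipolar cycloaddition of a sulfine (a thiocarbonyl oxide) to an alkyne.

The sulfine `CC(C)/[C:7](C)=[S+:6]/[O-:9]` brings three of these atoms as a chain: C7 is its carbon, S6 its sulfur and O9 its oxygen. C7 is double-bonded to S6, and S6 is single-bonded to O9. S6 carries a formal positive charge and O9 a formal negative charge. C7 bears a methyl group and an isopropyl group, while S6 and O9 bear no group of their own. The alkyne `C[C:2]#[C:8]Br` brings the other two atoms, C2 and C8, joined by a triple bond. C2 bears a methyl group and C8 bears a bromine atom, and the two ends of the alkyne differ in this way.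

Two bonds form, and each joins an atom of the sulfine to an atom of the alkyne. C7-C8 forms between the carbon of the sulfine and the bromine-bearing end of the alkyne. O9-C2 forms between the oxygen of the sulfine and the methyl-bearing end. Thus C7 and O9, the two ends of the chain, take up C8 and C2, the two atoms of the triple bond. No bond breaks as drawn. C7-S6 drops to a single bond, and C8-C2 drops to a double bond. S6-O9 is drawn as a single bond on both sides of the arrow.

In the product `CC(C)[C@:7]1(C)[S:6][O:9][C:2](C)=[C:8]1Br` the atoms are linked in the sequence C7, S6, O9, C2, C8 and back to C7, and neither S6 nor O9 has a formal charge there. C7 now holds four substituents, the methyl group, the isopropyl group, S6 and C8, and it is drawn with a defined configuration. C2 keeps its methyl group and holds O9, and C8 keeps its bromine atom and holds C7.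

How far a bond has come means the share that it has made of its change in Wiberg bond order between the path's two ends; energies are electronic, at B3LYP-D3(BJ)/def2-SVP, in the gas phase, counted from the complex of the two partners. The step has a barrier of 21.3 kcal/mol and a reaction energy of -57.6 kcal/mol. The saddle point in numbers: C7-C8 2.32 Å (bond order 0.29) and O9-C2 2.17 Å (bond order 0.28). At the saddle point the two forming bonds have come 28% of their way on the mean; its class, 405 steps computed alike, has a median of 30%, with eight of ten from 28% to 31%: this step lies at the lower edge of that span, within a point of its end. These steps split at their median reaction energy, -57.5 kcal/mol: the more downhill half has its saddle points at a median of 29%, the other half at 30%: within a point of each other: in this class the two halves do not part; this step is of the more downhill half. From class to class: of the 87 classes computed alike, the third whose median reaction energies are the most downhill (-107.9 kcal/mol to -31.5 kcal/mol) has its classes' saddle points at a median of 27%, the middle third 39%, the third at the uphill end (-9.5 kcal/mol to +39.7 kcal/mol) 51%; this step's class, at -57.5 kcal/mol, is of the first third; for related steps textbooks know this direction, the more downhill the earlier the saddle point, as the Hammond postulate. Within 2 points of the median of this step's class: there lie eight of ten or more of its steps, and so much a next step of the class has to allow for. Oxidised sulfur needs a larger basis than def2-SVP. With the geometries unchanged, a better level, ωB97M-V/def2-TZVP, gives this step a barrier of 28.0 kcal/mol and a reaction energy of -50.5 kcal/mol. At ωB97M-V/def2-TZVP the median reaction energy for this step's class would be about -50 kcal/mol in place of -57.5 kcal/mol.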